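What barrier does the calculation find for `[CH:4]#[N+:1][S-:7].C[C:2](C)=[CH:3]c1ccccc1Cl>>C[C:2]1(C)[CH:4]=[N:1][S:7][C@@H:3]1c1ccccc1Cl`, where C4-C2 and S7-C3 have to be made and C4-N1 and C2-C3 each give up one bond? As drawn, from left to right, this step is a 1,3-dipolar cycloaddition of a nitrile sulfide to an alkene.

The bonds to make are C4-C2 and S7-C3, and neither of them exists in the reactants. One reactant, `[CH:4]#[N+:1][S-:7]`, is a chain of three heavy atoms: C4 bears one hydrogen and is triply bonded to N1, N1 carries the formal positive charge and is singly bonded to S7, and S7 carries the formal negative charge. The other reactant, `C[C:2](C)=[CH:3]c1ccccc1Cl`, has its double bond between C2 and C3. C2 bears two methyl groups, and C3 bears one hydrogen and a benzene ring with a chlorine on the ring carbon next to the point of attachment. The ends of the chain meet the ends of the double bond in one pairing: C4 joins C2, the carbon with the two methyl groups, and S7 joins C3, the carbon with the aromatic ring. C2-C3 drops to a single bond. C4-N1 is triple in the reactant and double in the product. No bond is drawn as breaking. The product has a new five-membered ring of C2, C4, N1, S7 and C3, and it carries no formal charges. C2 now bears the two methyl groups, C3 and C4, and C3 is a stereocentre drawn with a defined configuration.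

On geometries from B3LYP-D3(BJ)/def2-SVP throughout: electronic energies in the gas phase, with barriers from the separated molecules. 15.4 kcal/mol at B3LYP/def2-SVP, 5.9 kcal/mol at B3LYP-D3(BJ)/def2-SVP: this step's barrier moves by -9.5 kcal/mol between the two. Eight of ten of the 453 steps of its class computed alike show a move between -11.5 kcal/mol and -7.5 kcal/mol, with a median of -9.6 kcal/mol: this step lies inside that span. The barrier at B3LYP/def2-SVP with the class's median added came within 2.1 kcal/mol of the barrier at B3LYP-D3(BJ)/def2-SVP in eight of ten or more of these steps: allow for as much on a next step of the class. Held against this step: the sum, 5.8 kcal/mol, lies 0.1 kcal/mol from the barrier at B3LYP-D3(BJ)/def2-SVP, 5.9 kcal/mol: inside the allowance.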